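The bonds to make and break can be read straight off the drawn reaction: `O=[C:7]=[CH:5]Br.CC(C)(C)[CH:8]=[O:1]>>CC(C)(C)[C@@H:8]1[C@H:5](Br)[C:7](=O)[O:1]1`. C5-C8 forms and C7-O1 forms, and those are the two new bonds. Nothing breaks outright: C5-C7 drops to a single bond and C8-O1 drops to a single bond, and each of those atom pairs stays joined.

Now I take the partners one at a time, as I do with any new reaction on the board. The ketene `O=[C:7]=[CH:5]Br` is a short chain: an oxygen double-bonded to C7, C7 double-bonded to C5, and C5 carrying one hydrogen and the bromine. The aldehyde `CC(C)(C)[CH:8]=[O:1]` has its carbonyl carbon C8 joined to O1, to one hydrogen and to a tert-butyl group. Both partners are neutral as drawn, and the product is too.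

Next I trace the connections in the product `CC(C)(C)[C@H:8]1[O:1][C:7](=O)[C@H:5]1Br`. Walking round the ring, I go from C8 to C5, from C5 to C7, from C7 to O1 and from O1 back to C8. That makes a four-membered ring of three carbons and one oxygen, a lactone. The aldehyde oxygen has become the ring oxygen, and the ketene carbon C7 keeps its own oxygen as a carbonyl. Of the three double bonds in the two partners, that carbonyl is the one that stays.

The tert-butyl group stays on C8, the bromine stays on C5, and each of those carbons keeps its one hydrogen. Counting neighbours gives a quick check: C7 has two in the ketene and three in the product, C5 and C8 each have three and then four, and O1 has one and then two. C8 and C5 are both drawn as stereocentres in the product.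

Energies are electronic, at B3LYP-D3(BJ)/def2-SVP; the barrier is counted from the complex of the two partners; each number in a solvent rests on single points at the gas-phase geometries and is set against the gas phase; 0.5 kcal/mol or less counts as about the same. For the path to the lactone, the calculation gives a barrier of 25.5 kcal/mol in the gas phase. With the conductor-like model, acetonitrile lowers the barrier by 1.0 kcal/mol; toluene lowers it by 0.6 kcal/mol. With SMD, acetonitrile lowers the barrier by 1.8 kcal/mol; toluene lowers it by 0.9 kcal/mol. The two continuum models part most for acetonitrile: SMD gives a barrier 0.8 kcal/mol lower than the conductor-like model. Charges are IAO charges. The labelled atoms are the ketene carbons C5 and C7, the aldehyde carbon C8 and the aldehyde oxygen O1, and at them C5-C8 and C7-O1 form, and C5-C7 and C8-O1 each drop to a single bond. Signs aside, the labelled atoms bear 0.15 e less charge at the transition state than at the reactant end of the path. In every 100 steps computed alike whose labelled atoms bear over 0.10 e less charge, signs aside, at the transition state, acetonitrile in the conductor-like model lowers the barrier in 31, raises it in 34 and leaves it about the same in 35: this step belongs to the 31 with the lower barrier; in SMD acetonitrile lowers this step's barrier.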